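What could the forecaster see? Only the structures, the bonds that change, the level and the medium. What could it not see? Any number from the calculation. So put yourself in that seat and look at the step as it was drawn: `COC(=O)[C:7]1=[CH:6]C[CH:4]=[CH:8]1.CC(=O)OC[CH:2]=[O:9]>>COC(=O)[C:7]1=[CH:8][C@H:4]2C[C@@H:6]1[O:9][C@@H:2]2COC(C)=O`

The step drawn here, read from left to right, is a hetero-Diels-Alder reaction of a diene with a heterodienophile. Partner A is `COC(=O)[C:7]1=[CH:6]C[CH:4]=[CH:8]1`, which bears C4, C6, C7 and C8, and partner B is `CC(=O)OC[CH:2]=[O:9]`, which bears C2 and O9.

Read the drawing with me. Partner A is a five-membered ring of C4, C8, C7, C6 and one methylene carbon. C7 carries the ester group, and C6 and C4 are the two ends of the diene. Partner B has C2 double-bonded to O9, and C2 also carries the acetoxymethyl group. Two bonds must form, C4-C2 and C6-O9. C2-O9 drops to a single bond, as do C4-C8 and C7-C6, while C8-C7 rises to a double bond.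

How high a barrier would you guess from that? The forecaster reasoned that a carbonyl group was a poor dienophile. It reasoned that the ester group on C7 would make the diene a weaker donor. The barrier should therefore stand well above that of a simple all-carbon cycloaddition of such a ring. The forecaster thought that the locked cyclic diene would escape a conformational penalty, and that this would keep the barrier from being prohibitive.

And the two new bonds? The forecaster argued that C2 was the electrophilic end of partner B. It reasoned that C4 was the more nucleophilic end of the diene because it stood remote from the ester. It expected C6-O9 to be the longer bond at the saddle point, since C6 stood next to the ester-bearing carbon. The forecaster judged that both bonds would still be far from their final lengths and that the diene would be only partly distorted. The forecaster concluded that the transition state would be central.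

Now turn to the calculation, and take the lengths one at a time. For the carbon-carbon bond, the optimised path has C4-C2 at 1.57 Å at the product end of the path and C4-C2 at 2.03 Å at the transition state. The forecast of 2.05 Å for C4-C2 came out 0.02 Å too long, which counts as a hit.

What about the carbon-oxygen bond? Here the path has C6-O9 at 1.45 Å at the product end of the path and C6-O9 at 2.01 Å at the transition state. The forecast of 2.35 Å for C6-O9 came out 0.34 Å too long.

How high is the climb, then? The setting, unless another is named: electronic energy, ωB97X-D/def2-TZVP//B3LYP-D3(BJ)/def2-SVP, the gas phase, with a barrier measured from the separated molecules. The transition state computed for this step is the exo one. The computed step needs a 21.3 kcal/mol barrier in electronic energy above the separated molecules at ωB97X-D/def2-TZVP//B3LYP-D3(BJ)/def2-SVP in the gas phase. The blind forecast of 28.0 kcal/mol for the barrier in electronic energy above the separated molecules at ωB97X-D/def2-TZVP//B3LYP-D3(BJ)/def2-SVP in the gas phase came out 6.7 kcal/mol too high. Across the whole step you then have a reaction energy that comes to -11.4 kcal/mol in electronic energy between the separate, relaxed molecules of the two sides at ωB97X-D/def2-TZVP//B3LYP-D3(BJ)/def2-SVP in the gas phase.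

Last question: how far have the bonds come at the saddle point? The charges are IAO charges and the bond orders are of Wiberg's kind, in the IAO basis, at B3LYP-D3(BJ)/def2-SVP. The optimised structure has C4-C2 with a bond order of 0.48 at the transition state and C6-O9 with a bond order of 0.37. In the same structure you find C2-O9 with a bond order of 1.39 and C8-C7 with a bond order of 1.41. C4-C2 has made 51% of its change in bond order, and C6-O9 has made 40% of its change in bond order. The two forming bonds have made 46% of their change in bond order on average, and the computed structure has a synchronicity of 0.88 at the transition state. Along the path the bonds change in one stage. The blind forecast that the transition state would be central holds: the saddle point is central.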